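We write the step on the board, `N#CC[N:8]=[N+:7]=[N-:5].Clc1cccc([C:4]#[CH:6])c1>>N#CC[n:8]1[n:7][n:5][c:4](-c2cccc(Cl)c2)[cH:6]1`, and we look at what sits on the reacting atoms. N8 carries a cyanomethyl group and stands next to N7, which links it to N5. C4 carries a meta-chlorophenyl ring, and C6 carries a hydrogen. Two bonds form, N8-C6 and N5-C4. The product is a five-membered ring that bears both groups.

The step drawn here, read from left to right, is a 1,3-dipolar cycloaddition of an azide to an alkyne.

What can we say from the structures alone, before any number? The forecaster reasoned that the orbitals of azide and alkyne would be poorly matched in energy. It expected the alkyne to bend a good deal on the way up. The forecaster judged that the cyanomethyl group and the aryl ring would offer only slight help. And what should the far side of the path look like? The forecaster reasoned that two pi bonds would be exchanged for two new bonds. It expected a further gain from the new ring and its conjugation with the aryl group.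

Now we turn to the calculation, and we fix our terms: unless something else is named, barriers are counted from the separated molecules and given in electronic energy, in the gas phase, at ωB97M-V/def2-TZVP//B3LYP-D3(BJ)/def2-SVP. For the climb we get a barrier that comes to 19.9 kcal/mol above the separated molecules, in electronic energy at ωB97M-V/def2-TZVP//B3LYP-D3(BJ)/def2-SVP in the gas phase. Concerning this height, the blind forecast of 25.0 kcal/mol for the barrier in electronic energy above the separated molecules at ωB97M-V/def2-TZVP//B3LYP-D3(BJ)/def2-SVP in the gas phase turned out 5.1 kcal/mol too high.

Next we ask what a change of method does to that number. With the saddle point and the minima on both sides kept as optimised at B3LYP-D3(BJ)/def2-SVP, the barrier in electronic energy above the separated molecules in the gas phase comes to 14.3 kcal/mol at B3LYP-D3(BJ)/def2-SVP, 17.9 kcal/mol at B3LYP-D3(BJ)/def2-TZVP, 18.2 kcal/mol at M06-2X/6-31G(d), 22.6 kcal/mol at M06-2X/def2-TZVP and 19.9 kcal/mol at ωB97M-V/def2-TZVP. Let us write the gaps beside these values. With B3LYP-D3(BJ)/def2-SVP as the reference, B3LYP-D3(BJ)/def2-TZVP//B3LYP-D3(BJ)/def2-SVP gives a barrier, counted from the separated molecules, that is 3.6 kcal/mol higher, in electronic energy in the gas phase. Likewise, with B3LYP-D3(BJ)/def2-SVP as the reference, M06-2X/6-31G(d)//B3LYP-D3(BJ)/def2-SVP gives a barrier, counted from the separated molecules, that is 3.9 kcal/mol higher, in electronic energy in the gas phase. And for the remaining method, with B3LYP-D3(BJ)/def2-SVP as the reference, M06-2X/def2-TZVP//B3LYP-D3(BJ)/def2-SVP gives a barrier, counted from the separated molecules, that is 8.3 kcal/mol higher, in electronic energy in the gas phase.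

We now let a surrounding medium in, and we take the four cases one at a time. Going from the gas phase to a conductor-like polarizable continuum model of acetonitrile at B3LYP-D3(BJ)/def2-SVP, in electronic energy, raises the barrier, counted from the separated molecules, by 1.3 kcal/mol. With the other model of that solvent, going from the gas phase to the SMD (solvation model based on density) continuum model of acetonitrile at B3LYP-D3(BJ)/def2-SVP, in electronic energy, moves the barrier, counted from the separated molecules, by 0.0 kcal/mol: the two values count as about the same. Then we change the solvent, and going from the gas phase to a conductor-like polarizable continuum model of toluene at B3LYP-D3(BJ)/def2-SVP, in electronic energy, moves the barrier, counted from the separated molecules, by 0.8 kcal/mol: the two values count as about the same. For our fourth case, going from the gas phase to the SMD (solvation model based on density) continuum model of toluene at B3LYP-D3(BJ)/def2-SVP, in electronic energy, moves the barrier, counted from the separated molecules, by 0.5 kcal/mol: the two values count as about the same.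

Where does the step lead? We note a reaction energy of -70.8 kcal/mol between the minima at the two ends of the path, in electronic energy at ωB97M-V/def2-TZVP//B3LYP-D3(BJ)/def2-SVP in the gas phase. We also have a reaction energy of -69.6 kcal/mol between the minima at the two ends of the path, in electronic energy at B3LYP-D3(BJ)/def2-SVP in the gas phase. The calculation adds a reaction energy of -74.3 kcal/mol between the separate, relaxed molecules of the two sides, in electronic energy at ωB97M-V/def2-TZVP//B3LYP-D3(BJ)/def2-SVP in the gas phase. The blind forecast of -56.0 kcal/mol for the reaction energy in electronic energy between the separate, relaxed molecules of the two sides at ωB97M-V/def2-TZVP//B3LYP-D3(BJ)/def2-SVP in the gas phase turned out 18.3 kcal/mol too high.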